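Hydroxymethyl member: `C/[CH:3]=[CH:9]/CO.Fc1c(F)c(F)c([C:8](=[O:5])[O:4][OH:10])c(F)c1F>>C[C@H:3]1[C@H:9](CO)[O:10]1.Fc1c(F)c(F)c([C:8]([OH:5])=[O:4])c(F)c1F`

Cyanomethyl member: `C/[CH:3]=[CH:9]/CC#N.Fc1c(F)c(F)c([C:8](=[O:5])[O:4][OH:10])c(F)c1F>>C[C@@H:3]1[C@@H:9](CC#N)[O:10]1.Fc1c(F)c(F)c([C:8]([OH:5])=[O:4])c(F)c1F`

Taken from left to right as drawn, each of the two reactions is an epoxidation of an alkene by a peracid (the Prilezhaev reaction).

One swap separates the two: the hydroxymethyl group on C9 in the hydroxymethyl member is a cyanomethyl group in the cyanomethyl member.

Left-hand side: the hydroxymethyl member and the cyanomethyl member each start from an alkene with C3 and C9 as the alkene carbons and a methyl group on C3. Both have the same peracid as partner, pentafluoroperoxybenzoic acid. In it, C8 carries O5 by a double bond and O4 by a single bond, O4 is joined to O10, and O10 carries H10.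

Right-hand side: each member has an epoxide, a three-membered ring of C3, C9 and O10, along with pentafluorobenzoic acid, whose the former H10 sits on O5.

For both members, the new bonds are C3-O10, C9-O10 and H10-O5. O10-O4 and O10-H10 are gone. C3-C9 drops to a single bond, and so does C8-O5, while O4-C8 rises to a double bond.

Where the changed group sits: on the left, its methylene carbon is bonded directly to the alkene carbon C9, so the group stands on an atom whose bonds change. On the right, it stands on C9 again, now a ring carbon bonded to O10. The hydroxyl group or the cyano group is attached to that methylene carbon, one atom off C9, and none of its own bonds changes.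

A reaction energy is, for both members, the difference between the separate, relaxed molecules of the two sides, left-hand side subtracted from right-hand side; gas phase and electronic energy are common to the four reaction energies; the same structures, those optimised at B3LYP-D3(BJ)/def2-SVP, are used at both levels; reaction energies are ranked with their signs, the more negative being the lower, and not ranked at 1.0 kcal/mol or less apart.

The hydroxymethyl member's reaction energy at B3LYP-D3(BJ)/def2-SVP amounts to -54.2 kcal/mol, the cyanomethyl member's to -51.2 kcal/mol, so that the hydroxymethyl member lies 3.0 kcal/mol lower.

The reaction energies at B3LYP-D3(BJ)/def2-TZVP are -50.8 kcal/mol (the hydroxymethyl member) and -48.3 kcal/mol (the cyanomethyl member); the difference comes to 2.5 kcal/mol, and the lower value belongs to the hydroxymethyl member.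

Run the cyanomethyl member's reaction forwards and the hydroxymethyl member's backwards, on paper: the energy of that exchange is the cyanomethyl member's reaction energy less the hydroxymethyl member's.

Between B3LYP-D3(BJ)/def2-SVP and B3LYP-D3(BJ)/def2-TZVP the shifts in reaction energy are +3.4 kcal/mol for the hydroxymethyl member, +2.9 kcal/mol for the cyanomethyl member; with its sign, the difference is +3.0 kcal/mol before and +2.5 kcal/mol after the change, 0.5 kcal/mol apart.

Within the class (756 counted pairs from 492 reactions), signs aside, the median is 2.8 kcal/mol for a reaction energy's shift and 0.2 kcal/mol for a difference's change, and 0.5 kcal/mol bounds the change in eight pairs out of ten; of 418 pairs with a lower member at B3LYP-D3(BJ)/def2-SVP, that member is still the lower at B3LYP-D3(BJ)/def2-TZVP in 401, the other one in none, and the call is too close in 17; the pairs counted for the class include this pair.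

If a pair is a new one of this class, estimate the difference at B3LYP-D3(BJ)/def2-TZVP by the one at B3LYP-D3(BJ)/def2-SVP; eight times out of ten the two lie within 0.5 kcal/mol; of the 418 ranked pairs the ranking survives in 401; single reaction energies are shifted at least twice as much, 2.8 kcal/mol against 0.2 kcal/mol in the median; whether either level is right in itself, these counts do not say.

This pair: a change of 0.5 kcal/mol in the difference, within the 0.5 kcal/mol that covers eight pairs in ten; and the hydroxymethyl member keeps the lower reaction energy from B3LYP-D3(BJ)/def2-SVP to B3LYP-D3(BJ)/def2-TZVP.

How often such an estimate holds was counted on some computed cases of the class; for further cases it may hold less often.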